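Let us begin with what the forecaster could see: the structures, the bonds that change, the level, the medium and the question. It saw no number from the calculation. Here is the step on the board: `C[C@H](c1c2ccccc2ccc1)[N:4](CCC[CH2:2][Br:9])Cc1[nH]c2c(cccc2)c1-c1ccccc1>>c1cccc(-c2c([nH]c3c2cccc3)C[N+:4]2([C@@H](c3c4c(ccc3)cccc4)C)[CH2:2]CCC2)c1.[Br-:9]`. Read left to right, the step is a cyclisation in which an amine drives out bromide from its own chain.

Reading the drawing, we see N4 as a neutral tertiary amine nitrogen in the reactant, with a chain of four carbons that ends at C2, and C2 carries Br9. N4-C2 forms and C2-Br9 breaks. The organic product has a five-membered ring around a positively charged nitrogen, and bromide stands apart as an anion.

The forecaster reasoned that a neutral molecule becoming a separated ion pair should have only the molecule itself to stabilise the developing charge. It expected that cost to push the barrier up. The forecaster thought that a good leaving group and a primary carbon should pull the barrier down. The forecaster mistakenly argued that the large aromatic groups could spread the positive charge around N4; they are attached through saturated carbons, so the charge can polarise them but not delocalise into them. It also assumed that the indole nitrogen-hydrogen group might reach the departing bromide. Against this, the forecaster expected the substituents on N4 to make the turn to a quaternary centre harder. It reasoned that the short tether would bend the attack away from linear and that this should cost some overlap. For C2-Br9 the forecaster expected a strong stretch, with bromide departing substantially. For N4-C2 it expected a distance clearly beyond the final bond, since the bent approach should keep the nitrogen from closing fully.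

Now we turn to the numbers. The origin of both energies and geometries is OrbMol v2, which is a neural network potential. For the energies, gas-phase free energy (low modes after Grimme, at 298 K and 1 atm) is meant, counted from the minimum at the start of the path, except where stated. The overall balance goes on the board as a reaction energy of -0.2 kcal/mol, between the path's two minima, the products staying together as an ion pair. How high is the step? The computation finds a 26.6 kcal/mol barrier, and the blind guess of 23.0 kcal/mol for the barrier lay 3.6 kcal/mol too low. The path was traced from one starting conformer.

Next we ask how far each bond has changed. GFN2-xTB yielded the bond orders, of Wiberg's kind. The two changing bonds carry an N4-C2 bond order of 0.29 at the saddle point and a C2-Br9 bond order of 0.57.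

We take the lengths one bond at a time, with the new bond on the left of the board. There we write N4-C2 measuring 1.53 Å at the end of the path. Beside it we put N4-C2 measuring 2.11 Å at the saddle point, and the forecast of 2.05 Å for N4-C2 turned out 0.06 Å too short. The right of the board belongs to the other bond. Here we note C2-Br9 of length 1.95 Å at the start of the path. The optimised saddle point adds C2-Br9 measuring 2.49 Å at the saddle, and the forecast of 2.60 Å for C2-Br9 lay 0.11 Å too long. The potential imitates ωB97M-V in def2-TZVPD.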